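Let us put the two structures side by side and begin where the forecaster began. The forecaster pictured a ring closure in which the carbonyl oxygen reaches over to the far carbon of the cumulated unit. It reasoned that the electrons of that unit would be pushed toward the central carbon, and that the ring nitrogen would end up carrying the positive charge. To the forecaster, a product with separated charges should cost energy.

From there the argument went to the two ends that have to meet. The forecaster thought that the oxygen would be a weak nucleophile, since its lone pair was mistakenly thought to be shared with the carbonyl group and the nitrogen, when in fact it is the nitrogen's lone pair that can be shared with the carbonyl group. It reasoned that the carbon terminus, with its methyl group, should not be strongly electrophilic. The forecaster argued that the chain of heavy atoms would have to bend into a ring, and that the nitrogen-carbon unit would resist that bending. The forecaster concluded that the barrier should be high, that the saddle point would look like the cyclic product, and that the oxygen and the carbon should already be close there.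

Now we read the drawing ourselves. The open chain is `C[C:2](=[O:4])[N:1]=[C:9]=[CH:6]C` and the ring is `C[C:2]1=[N+:1]=[C-:9][CH:6](C)[O:4]1`. One bond is new: C6-O4 forms. The drawn product is a ring of five atoms, with a formal plus on N1 and a formal minus on C9. At the transition state the reacting atoms also form a ring of five atoms.

We start with the geometry of the new bond. The optimised saddle point has C6-O4 at 1.75 Å at the transition state, and the forecast of 1.90 Å for C6-O4 came out 0.15 Å too long, which counts as a hit. For comparison we write next to it C6-O4 at 1.50 Å at the product end of the path.

How far have the electrons moved at that point? A word on definitions before we go on: the bond orders are of Wiberg's kind, in the IAO basis and the charges are IAO charges, at B3LYP-D3(BJ)/def2-SVP. The new contact shows a bond order of 0.54 for C6-O4 at the transition state. Around the ring we note a bond order of 1.32 for C6-C9, a bond order of 1.58 for N1-C9 and a bond order of 1.48 for C2-O4. The remaining ring bond comes with a bond order of 1.26 for C2-N1. As for the course of events, along the path the bonds change in one stage.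

The charges on the two atoms that meet go on the board as well. For the carbon we have a charge of -0.27 e on C6 at the reactant end of the path and then a charge of 0.03 e on C6 at the transition state. For the oxygen we have a charge of -0.40 e on O4 at the reactant end of the path and a charge of -0.34 e on O4 at the transition state.

Where does that place the saddle point along the path? In terms of the new bond, C6-O4 stands at 65% of its change in bond order. The blind forecast that the transition state would be late holds: the saddle point is late.

What remains is the energy, and here we need a convention: unless something else is named, an energy here is an electronic energy at ωB97M-V/def2-TZVP on geometries from B3LYP-D3(BJ)/def2-SVP in the gas phase, and a barrier is counted from the minimum at the reactant end of the path. Between open chain and ring the calculation finds a reaction energy of 33.6 kcal/mol in electronic energy between the minima at the two ends of the path at ωB97M-V/def2-TZVP//B3LYP-D3(BJ)/def2-SVP in the gas phase. For the climb to the saddle point we write down a barrier in electronic energy above the minimum at the reactant end of the path at ωB97M-V/def2-TZVP//B3LYP-D3(BJ)/def2-SVP in the gas phase that comes to 38.1 kcal/mol. On that height, the blind forecast of 32.0 kcal/mol for the barrier in electronic energy above the minimum at the reactant end of the path at ωB97M-V/def2-TZVP//B3LYP-D3(BJ)/def2-SVP in the gas phase came out 6.1 kcal/mol too low.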